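Start from what is drawn. Here is the acetyl member: `CC(=O)/[CH:4]=[CH:2]/[CH:3]=[CH2:5].c1coc(C[CH:7]=[O:9])n1>>CC(=O)[C@@H:4]1[CH:2]=[CH:3][CH2:5][C@H:7](Cc2ncco2)[O:9]1`. And here is the 2-furyl member: `c1coc(/[CH:4]=[CH:2]/[CH:3]=[CH2:5])c1.c1coc(C[CH:7]=[O:9])n1>>c1coc([C@@H:4]2[CH:2]=[CH:3][CH2:5][C@H:7](Cc3ncco3)[O:9]2)c1`. What can you read off these two lines? Both use the same aldehyde, `[O:9]=[CH:7]Cc1ncco1`, and in both the carbonyl carbon C7 and its oxygen O9 add across the two ends of a four-carbon chain. C5-C7 forms at the methylene end, C4-O9 forms at the other end, and the product has a six-membered ring that contains O9. One thing differs between the two reactions: the group on C4. It sits directly on an atom that gains a bond, and that bond is the one to the aldehyde oxygen.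

What would you expect from the structures alone? The forecaster reasoned that the diene would donate electrons to the aldehyde. It argued that the group's effect on the density at C4 should govern the barrier. The 2-furyl ring should feed density to C4 and raise the occupied orbitals of the diene. The acetyl group would pull density out of the diene and deplete C4. The forecaster expected the 2-furyl member to have the lower barrier and guessed a size for the gap.

What follows is electronic energy at ωB97M-V/def2-TZVP on geometries from B3LYP-D3(BJ)/def2-SVP in the gas phase, with each barrier counted from the separated molecules, wherever nothing else is named. The blind forecast that the 2-furyl member would have the lower barrier holds: the barrier in electronic energy above the separated molecules at ωB97M-V/def2-TZVP//B3LYP-D3(BJ)/def2-SVP in the gas phase for the acetyl member, 22.3 kcal/mol, is higher than that for the 2-furyl member, 20.5 kcal/mol. As for the size of the gap, the blind forecast of 4.5 kcal/mol for the gap by which the 2-furyl member would lie below the other, both barriers taken in electronic energy above the separated molecules at ωB97M-V/def2-TZVP//B3LYP-D3(BJ)/def2-SVP in the gas phase, came out 2.7 kcal/mol too large. From one member to the other, then, the barrier in electronic energy above the separated molecules at ωB97M-V/def2-TZVP//B3LYP-D3(BJ)/def2-SVP in the gas phase of the acetyl member lies 1.8 kcal/mol above that of the 2-furyl member.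

Now look at each transition state. The bond orders are of Wiberg's kind, in the IAO basis, at B3LYP-D3(BJ)/def2-SVP. Which bond do you ask about at this point? Take C4-O9, the bond at the atom that carries the varied group: the share of its change in bond order that C4-O9 has made at the transition state of the acetyl member, 31%, is larger than that at the transition state of the 2-furyl member, 25%. Then take C5-C7: the two members are about the same in the mean share of their change in bond order that the two forming bonds have made and the share of its change in bond order that C5-C7 has made, all at the transition state. How do the two bonds stand within each member? At the transition state of the 2-furyl member, C5-C7 is further along than C4-O9, and at the transition state of the acetyl member, C4-O9 is less advanced than C5-C7. How evenly do they change? The synchronicity at the transition state of the 2-furyl member, 0.61, is smaller than that at the transition state of the acetyl member, 0.73. Where does the saddle point sit on the path? The transition state is central in both members. And where does the step end? The reaction energy in electronic energy between the separate, relaxed molecules of the two sides at ωB97M-V/def2-TZVP//B3LYP-D3(BJ)/def2-SVP in the gas phase for the acetyl member, -28.5 kcal/mol, is lower than that for the 2-furyl member, -24.5 kcal/mol. Finally, look at the barriers once again: the barrier in electronic energy above the separated molecules at B3LYP-D3(BJ)/def2-SVP in the gas phase for the 2-furyl member, 15.1 kcal/mol, and that for the acetyl member, 15.7 kcal/mol, are about the same.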